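How high is the barrier for `O=C1CC[N+:5](=[CH2:8])[N-:1]1.C/[CH:9]=[CH:2]/[N+](=O)[O-]>>C[C@H:9]1[CH2:8][N:5]2CCC(=O)[N:1]2[C@@H:2]1[N+](=O)[O-]`, and what does its transition state look like?

The forecaster reasoned that the nitro group would pull electron density away from C2 and leave C9 as the electrophilic site of the alkene. Before following that thought further, you should have the structures clearly in front of you. As drawn, from left to right, this step is a 1,3-dipolar cycloaddition of an azomethine imine to an alkene. Partner A is `[CH2:8]=[N+:5]1CCC(=O)[N-:1]1`, which bears N1, N5 and C8, and partner B is `C/[CH:9]=[CH:2]/[N+](=O)[O-]`, which bears C2 and C9. In partner A, C8 is the methylene carbon, doubly bonded to the positively charged N5, and N1 carries the formal negative charge beside the carbonyl group. Partner B carries the methyl group on C9 and the nitro group on C2. Two bonds form, C8-C9 and N1-C2, while C8-N5 and C9-C2 each drop to a single bond. The product as drawn holds two fused rings of five atoms each, and they share a nitrogen-nitrogen bond.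

Now back to the forecaster's line of thought. The forecaster mistook C8 for the most nucleophilic end of partner A; in an azomethine imine that end is the terminal nitrogen, here N1. It reasoned that the negative charge on N1 would be partly spread into the neighbouring carbonyl group, which on that mistaken view should make N1 the less reactive end. So the forecaster expected C8-C9 to be well developed at the transition state, while N1-C2 should still be long. The forecaster pictured C2 taking on carbanion-like character that the nitro group would stabilise. It concluded that the transition state should be early since it should still resemble the separated partners in one bond. The forecaster also judged that the barrier from the complex should be easy to cross because both partners should be reactive.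

Take the distances now, one new bond at a time. The optimised saddle point has a C8-C9 distance of 2.04 Å at the transition state; the forecast of 2.12 Å for C8-C9 proved 0.08 Å too long, which counts as a hit. On the nitrogen side, the same structure shows an N1-C2 distance of 2.30 Å; the forecast of 2.60 Å for N1-C2 proved 0.30 Å too long. For scale, the calculation has a C8-C9 distance of 1.55 Å at the product end of the path and an N1-C2 distance of 1.41 Å.

Distances are one measure, and electrons give you another. The bond orders are of Wiberg's kind, in the IAO basis and the charges are IAO charges, at B3LYP-D3(BJ)/def2-SVP. The saddle point carries C8-C9 with a bond order of 0.47 at the transition state and N1-C2 with a bond order of 0.27. The two bonds drawn double in the partners appear as C8-N5 with a bond order of 1.31 and C9-C2 with a bond order of 1.42. Bond by bond, C8-C9 stands at 48% of its change in bond order, and N1-C2 stands at 26% of its change in bond order. The two forming bonds have made 37% of their change in bond order on average. The blind forecast that the transition state would be early holds: this is an early transition state. As for the course of the reaction, the path runs in one stage, and the calculation assigns it a synchronicity of 0.70 at the transition state.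

What passes between the partners on the way up? Here partner A has given up 0.10 e of charge at the transition state, and partner B has taken up 0.10 e of charge at the transition state. The frontier orbitals offer two pairings, and the gap from the HOMO of partner B to the LUMO of partner A at B3LYP-D3(BJ)/def2-SVP, 6.3 eV, is larger than the gap from the HOMO of partner A to the LUMO of partner B at B3LYP-D3(BJ)/def2-SVP, 3.8 eV.

Now we can turn to the energies. Unless something else is named, an energy here is an electronic energy at ωB97M-V/def2-TZVP on geometries from B3LYP-D3(BJ)/def2-SVP in the gas phase and a barrier is counted from the complex of the two partners. The transition state computed for this step is the exo one; the endo one lies lower in energy. Getting partner A ready takes 13.0 kcal/mol of electronic energy to distort partner A into its transition-state shape at B3LYP-D3(BJ)/def2-SVP in the gas phase. Partner B asks for 11.9 kcal/mol of electronic energy to distort partner B into its transition-state shape at B3LYP-D3(BJ)/def2-SVP in the gas phase. Once both are shaped, the pair shows an electronic interaction energy of -21.5 kcal/mol between the two distorted partners at the transition state at B3LYP-D3(BJ)/def2-SVP in the gas phase. Over the whole step, the calculation reports a reaction energy of -32.9 kcal/mol at ωB97M-V/def2-TZVP//B3LYP-D3(BJ)/def2-SVP in the gas phase, in electronic energy, between the minima at the two ends of the path.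

That leaves the question you began with, the height of the saddle point. On the geometries optimised at B3LYP-D3(BJ)/def2-SVP, the saddle point's and those of the minima on both sides, the barrier in electronic energy above the complex of the two partners in the gas phase comes to 16.6 kcal/mol at B3LYP-D3(BJ)/def2-SVP, 20.4 kcal/mol at M06-2X/def2-TZVP, 18.3 kcal/mol at ωB97X-D/6-311+G(d,p), 17.4 kcal/mol at ωB97X-D/def2-SVP and 19.6 kcal/mol at ωB97M-V/def2-TZVP. The blind forecast of 12.0 kcal/mol for the barrier in electronic energy above the complex of the two partners at ωB97M-V/def2-TZVP//B3LYP-D3(BJ)/def2-SVP in the gas phase proved 7.6 kcal/mol too low.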